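`CC(=O)[C:8]#[N+:1][O-:6].CC[C:9]#[C:3]C(=O)OC`

Which bonds change in this step, what does each reacting atom bear at the end, and what is the barrier of the step?

On the nitrile oxide, an acetyl group sits on C8, which is triply bonded to N1; N1 bears the formal positive charge and is singly bonded to O6, which bears the formal negative charge. On the alkyne, an ethyl group sits on C9 and a methyl ester group sits on C3, and C9 and C3 are joined by the triple bond. The reaction as drawn is `CC(=O)[C:8]#[N+:1][O-:6].CC[C:9]#[C:3]C(=O)OC>>CC[c:9]1[c:8](C(C)=O)[n:1][o:6][c:3]1C(=O)OC`. As drawn, from left to right, this step is a 1,3-dipolar cycloaddition of a nitrile oxide to an alkyne.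

The two molecules join at two pairs of atoms. C8-C9 is a new bond, between the carbon that bears the acetyl group and the carbon that bears the ethyl group. O6-C3 is a new bond, between the oxygen of the nitrile oxide and the carbon that bears the methyl ester group. Two bonds form in this step, and none is drawn as breaking. At the saddle point the reacting atoms form a ring of five atoms. C8-N1 and C9-C3, each a triple bond in its reactant, are drawn as bonds of a ring in the product. N1-O6 is drawn as a single bond on both sides.

The product holds a new five-membered ring of C8, N1, O6, C3 and C9. The acetyl, ethyl and methyl ester groups are substituents of that ring, on C8, C9 and C3, and N1 and O6 carry no formal charge.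

Barriers from the separated molecules, in electronic energy, in the gas phase, on geometries optimised at B3LYP-D3(BJ)/def2-SVP. This step's barrier is 15.3 kcal/mol at B3LYP/def2-SVP and 8.1 kcal/mol at B3LYP-D3(BJ)/def2-SVP: it moves by -7.2 kcal/mol. Among the 111 steps of its class computed alike the median move is -6.8 kcal/mol; between -8.5 kcal/mol and -5.2 kcal/mol lie eight of ten: this step lies inside that span. In eight of ten or more of these steps the class's median, added to the barrier at B3LYP/def2-SVP, gave the barrier at B3LYP-D3(BJ)/def2-SVP to within 1.7 kcal/mol: on a next step of the class computed alike allow for that much. For this step too the sum came within the allowance: 8.5 kcal/mol, 0.4 kcal/mol from its barrier at B3LYP-D3(BJ)/def2-SVP; with nothing added the two barriers lie 7.2 kcal/mol apart; this step is itself among the 111 steps counted.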